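In `N[C:5](=O)[O:7]O.C[C:4](C)=[CH2:9]>>C[C:4](C)([O:7]O)[CH2:9][C:5](N)=O` one reactant is peroxycarbamic acid: its carbonyl carbon C5 bears an amino group and a doubly bonded oxygen, and is singly bonded to O7, the inner oxygen of a hydroperoxy group. The other reactant is isobutene, whose C4 bears two methyl groups and is doubly bonded to C9, a methylene end with two hydrogens and no carbon substituent. The bonds that change in this step: a carbon-carbon bond forms, a carbon-oxygen bond forms, a carbon-oxygen bond breaks and a carbon-carbon double bond becomes a single bond; the members of its class, steps that start from two molecules, drawn from a public data set and recomputed here, share this pattern. Membership goes by the changing bonds and by which of them share an atom, not by what else the molecules bear; the largest member has 10 non-hydrogen atoms. Between the two molecules, C9-C5 forms, joining the methylene end to the carbonyl carbon, and C4-O7 forms, joining the dimethyl-substituted alkene carbon to the inner peroxide oxygen. C5-O7 breaks in the same step, and C4-C9 drops to a single bond. Each new bond shares an atom with the bond that is lost: C9-C5 shares C5 with it, and C4-O7 shares O7. At the saddle point C4, C9, C5 and O7 form a ring of four atoms. The product `C[C:4](C)([CH2:9][C:5](N)=O)[O:7]O` is one molecule in which C4 now bears the hydroperoxy group beside its two methyl groups, and C9, now a methylene link, bears a primary amide group through C5. In this class two molecules meet at the saddle point; level, geometries and harmonic frequencies: B3LYP-D3(BJ)/def2-SVP; ideal gases, 298.15 K, 1 atm each; barriers count from the separated molecules. The Gibbs free energy of activation is the electronic barrier plus the changes in zero-point energy and thermal enthalpy, plus the entropy term, which is minus the temperature times the change in entropy. The electronic barrier of this step, 43.3 kcal/mol, becomes 56.4 kcal/mol in free energy: the correction amounts to +13.1 kcal/mol. By itself the entropy term is +13.3 kcal/mol: two molecules that moved freely are one unit at the saddle point, and that motion is now vibration. Over 170 counted steps of the class: a median correction of +12.6 kcal/mol, +9.8 kcal/mol to +14.2 kcal/mol for four in five; this step's correction lies inside that range. On a further step of the class add 12.6 kcal/mol to the electronic barrier and keep a margin of 2.8 kcal/mol: that held in at least four of five counted steps. Tried on this step: 43.3 kcal/mol and 12.6 kcal/mol add up to 55.9 kcal/mol; the calculation gives 56.4 kcal/mol: 0.5 kcal/mol off, inside the margin.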